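The question is which bonds have to be made and broken in `[F:6][C:4][F:8].CC[C:2]#[C:1]c1c(F)c(F)c(F)c(F)c1F>>CC[C:2]1=[C:1](c2c(F)c(F)c(F)c(F)c2F)[C@@:4]1([F:6])[F:8]`, and what each side of this step holds.

As drawn, from left to right, this step is an addition of a singlet carbene to an alkyne (a cyclopropene forms).

C4-C2 and C4-C1 have to be made, and both are new on the product side. Each of them joins the carbene carbon C4 to one end of the carbon-carbon triple bond. No bond between two labelled atoms is lost outright. C2-C1 stays in place as a link between its two atoms, drawn triple on the left and double on the right.

The left side holds two separate molecules. One is difluorocarbene, `[F:6][C:4][F:8]`, whose carbon C4 carries the two fluorine atoms F6 and F8 and no hydrogen. The other is the alkyne `CC[C:2]#[C:1]c1c(F)c(F)c(F)c(F)c1F`, an unsymmetrical one: its two reacting carbons bear different groups. C1 carries a pentafluorophenyl ring, a benzene ring with a fluorine atom on each of its five remaining positions, and C2 carries an ethyl group.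

The right side holds one molecule, the cyclopropene `CC[C:2]1=[C:1](c2c(F)c(F)c(F)c(F)c2F)[C:4]1([F:6])[F:8]`. The ring of this product has three members, C1, C2 and C4. Its carbon C4 is the one saturated ring member and bears both fluorine atoms, while the double bond lies between the ring carbons that bear the ethyl group and the pentafluorophenyl ring.

The geometries, the harmonic frequencies and the energies all come from one level, B3LYP-D3(BJ)/def2-SVP in the gas phase; throughout this class two molecules become one; each reaction energy is the difference between the separate, relaxed molecules of the two sides: what the product side has, less what the reactant side has; free energies are for ideal gases at 298.15 K, each species at 1 atm.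

In electronic energy the reaction energy is -57.5 kcal/mol, in free energy -40.4 kcal/mol: this step's correction comes to +17.1 kcal/mol.

+14.3 kcal/mol is the entropy term by itself: two freely moving molecules have become one, which trades translation and rotation for vibration; the remaining +2.8 kcal/mol of the correction comes from zero-point energy and thermal enthalpy.

Class aside, over 22,021 computed steps in which two molecules become one, none larger than 28 non-hydrogen atoms, the median of the corrections is +18.1 kcal/mol and four in five fall between +16.1 kcal/mol and +19.7 kcal/mol; for a similar step of a class not counted here: add 18.1 kcal/mol to its electronic reaction energy; margin 2.0 kcal/mol. That margin comes from the classes counted, most of them cycloadditions, and does not hold for every class: many steps that join two molecules add only about 15 kcal/mol.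

Within the class, over 239 counted steps, the correction has its median at +16.0 kcal/mol; +15.2 kcal/mol to +16.9 kcal/mol holds four of five; this step's own correction lies over that range.

For a further step of the class: add 16.0 kcal/mol to its electronic reaction energy to obtain the one in free energy; margin 0.9 kcal/mol, that range's farthest reach from its median; the two margins come from how far the corrections scatter; the error of the level itself is in neither.

On this step the coarser rule gives -39.4 kcal/mol against -40.4 kcal/mol computed: 1.0 kcal/mol apart, inside the coarser rule's margin of 2.0 kcal/mol.

By the class's rule the estimate is -57.5 kcal/mol plus 16.0 kcal/mol, or -41.5 kcal/mol: a gap of 1.1 kcal/mol to the computed -40.4 kcal/mol, outside that rule's margin of 0.9 kcal/mol; on this step the rule by the count of molecules is the closer of the two. On the same geometries the more reliable ωB97M-V/def2-TZVP gives this step an electronic reaction energy of -51.2 kcal/mol.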